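What a forecaster could see of this step was the reaction as drawn, `[H]/N=[CH:9]\[CH:7]=C.C=[CH:8][N:6](C)O>>[H]/N=[CH:9]\[N:6](C)O.C=[CH:7][CH:8]=C`, and the list of bonds that change. Every computed number lay out of its sight. Partner A is `[H]/N=[CH:9]\[CH:7]=C`, which bears C7 and C9, and partner B is `C=[CH:8][N:6](C)O`, which bears N6 and C8. The drawing can be read directly. In partner A, C9 is joined to C7, and in partner B, N6 is joined to C8. Both of these bonds break. C8-C7 forms and N6-C9 forms in the same step, and the reacting atoms C9, C7, C8 and N6 make a ring of four atoms at the transition state. In one product, C9 keeps its double bond to nitrogen and now bears N6, which still carries its methyl and hydroxy groups. In the other product, C7 and C8 are the two inner carbons of a chain of four.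

The forecaster reasoned that a thermal exchange of two single bonds through a four-membered cycle has no orbital advantage. It reasoned that such a step should be very costly. The forecaster mistakenly thought that neither partner offers a lone pair able to change this electron pattern, when in fact N6 has one that can attack the imine carbon C9. It expected the oxygen and methyl on N6 to make that nitrogen a somewhat weaker donor toward C9. It expected the loss of conjugation in partner A to add to the cost. The forecaster argued that the stabilisation of both products should relieve only a little of that cost. The forecaster concluded that the barrier would carry nearly all of this intrinsic price. The forecaster expected N6-C9 to be a little shorter than C9-C7 at the saddle point because nitrogen-carbon bonds are a little shorter. It pictured a symmetric array of four centres and expected the saddle point to stand midway between reactant and product.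

Here the calculation takes over, and unless something else is named, an energy here is an electronic energy at B3LYP-D3(BJ)/def2-SVP in the gas phase, and a barrier is counted from the complex of the two partners. One evaluation on the same structures gives a barrier in electronic energy above the complex of the two partners at M06-2X/def2-TZVP//B3LYP-D3(BJ)/def2-SVP in the gas phase that comes to 89.3 kcal/mol. A second evaluation yields a barrier in electronic energy above the complex of the two partners at ωB97M-V/def2-TZVP//B3LYP-D3(BJ)/def2-SVP in the gas phase that comes to 91.2 kcal/mol. The optimisation itself supplies a barrier in electronic energy above the complex of the two partners at B3LYP-D3(BJ)/def2-SVP in the gas phase that comes to 89.5 kcal/mol. The blind forecast of 58.0 kcal/mol for the barrier in electronic energy above the complex of the two partners at B3LYP-D3(BJ)/def2-SVP in the gas phase was 31.5 kcal/mol too low. Dividing the cost between the partners, the electronic distortion energy of partner B at B3LYP-D3(BJ)/def2-SVP in the gas phase, 20.3 kcal/mol, is smaller than that of partner A, 93.3 kcal/mol. Set against these costs stands an electronic interaction energy of -30.6 kcal/mol between the two distorted partners at the transition state at B3LYP-D3(BJ)/def2-SVP in the gas phase.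

The saddle point itself comes next, bond by bond. The forming bond N6-C9 appears with an N6-C9 distance of 1.39 Å at the product end of the path and an N6-C9 distance of 1.55 Å at the transition state. The forecast of 2.00 Å for N6-C9 was 0.45 Å too long. Of the breaking bonds, C9-C7 shows a C9-C7 distance of 1.47 Å at the reactant end of the path and a C9-C7 distance of 2.18 Å at the transition state. The forecast of 2.10 Å for C9-C7 was 0.08 Å too short, which counts as a hit. The other two changing bonds complete the ring, with a C8-C7 distance of 2.16 Å and an N6-C8 distance of 1.47 Å. Their end points on the path are a C8-C7 distance of 1.47 Å at the product end of the path and an N6-C8 distance of 1.39 Å at the reactant end of the path.

How far each bond has come needs a measure, and the charges are IAO charges and the bond orders are of Wiberg's kind, in the IAO basis. On that measure, the bond order of C8-C7 at the transition state, 0.31, is smaller than that of N6-C9, 0.79, and the bond order of N6-C8 at the transition state, 0.93, is larger than that of C9-C7, 0.30. Expressed as progress, N6-C9 stands at 70% of its change in bond order at the transition state, and C9-C7 stands at 73% of its change in bond order. In the same terms, C8-C7 stands at 29% of its change in bond order, and N6-C8 stands at 17% of its change in bond order. The array is thus less symmetric than the forecaster pictured, with the bond changes at C9 well ahead of those at C8. Across the ring, the four forming and breaking bonds have made 47% of their change in bond order on average. The blind forecast that the transition state would be central holds: the saddle point is central.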